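Notes for later, so I can pick this one up cold. Start at the reactant end of the path, where every bond is still as drawn in `CC[C@@:5]1(C(F)(F)F)[CH2:3][C:4](=O)[O:6]1`. The whole step, labels on, is `CC[C@@:5]1(C(F)(F)F)[CH2:3][C:4](=O)[O:6]1>>CC[C:5](C(F)(F)F)=[O:6].O=[C:4]=[CH2:3]`. The step drawn here, read from left to right, is a [2+2] cycloreversion of a beta-lactone to a ketene and a carbonyl compound.

Walk round the reactant. It holds a four-membered ring of three carbons and one oxygen. C5 is the quaternary ring carbon: inside the ring it is bonded to C3 and O6, and outside the ring it carries an ethyl group and a trifluoromethyl group. With four different groups on it, C5 is a stereocentre as drawn. C3 is a ring methylene, bonded to C5 and C4, and its two hydrogens are all it carries beyond those ring bonds. C4 is the carbonyl carbon of the lactone, bonded to C3 and O6 in the ring, with the carbonyl oxygen outside the ring. O6 is the ring oxygen, bonded to C4 and C5, and it carries nothing else.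

Now compare the two ends. The ring has four bonds, and the products say what happens to each. C3-C5 breaks. O6-C4 breaks. These two bonds sit opposite each other in the ring and share no atom. The other two ring bonds stay. C3-C4 rises to a double bond, which gives the ketene `[CH2:3]=[C:4]=O`, with C3 as its methylene end and C4 still holding the carbonyl oxygen. C5-O6 rises to a double bond, which gives the ketone `CCC(=O)C(F)(F)F`. No new pair of atoms gets joined anywhere: every bond in the two products links atoms that are already linked in the reactant. One molecule goes in, two come out, and the ring is gone.

Last, the substituents. The ethyl group and the trifluoromethyl group both sit on C5 and stay there, so in the ketone C5 has three neighbours: the ethyl carbon, the trifluoromethyl carbon and O6. As drawn, C5 is a stereocentre in the reactant and a flat carbonyl carbon in the ketone. The other fragment is the unsubstituted ketene, made of C3, C4 and the carbonyl oxygen.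

At B3LYP-D3(BJ)/def2-SVP in the gas phase: electronic energies, counted from the minimum at the reactant end of the path; a bond's progress is the share made of its change in Wiberg bond order between the path's two ends. The step has a barrier of 55.7 kcal/mol and a reaction energy of +28.3 kcal/mol. The saddle point in numbers: C3-C5 2.14 Å (bond order 0.38) and O6-C4 1.91 Å (bond order 0.34). The 143 steps of its class, computed alike, have a median of 62% for how far the two breaking bonds have come at the saddle point, and eight of ten lie between 55% and 68%; here it is 64% on the mean: this step lies inside that span. Cut in two at their median reaction energy, +25.4 kcal/mol, these steps part so: the less uphill half has its saddle points at a median of 57%, the other half at 65%: in this class the bonds have come less far at the saddle points of the less uphill steps; this step is of the more uphill half. Its class beside two others computed alike, in the order of their median reaction energies; each gives that median and the median of how far the bonds have come at the saddle points: a 1,3-dipolar cycloaddition of a nitrile ylide to an alkene, 166 steps: -61.9 kcal/mol, 23%; a hetero-Diels-Alder reaction of a heterodiene with an alkene, 165 steps: -29.0 kcal/mol, 35%; this step's class, 143 steps: +25.4 kcal/mol, 62%. At the more reliable ωB97M-V/def2-TZVP the median reaction energy for the 1,3-dipolar cycloaddition of a nitrile ylide to an alkene would be about -70 kcal/mol in place of -61.9 kcal/mol.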